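Which bonds differ between the two sides of the step `C[c:8]1[n:1][n:2][n:7](-c2ccc(-c3ccc(F)cc3)cc2)[n:3]1>>C[C:8]#[N+:3][N-:7]c1ccc(-c2ccc(F)cc2)cc1.[N:1]#[N:2]`, and what is each molecule on those sides?

A methyl group stands on C8, and N7 carries a benzene ring whose para position bears a second benzene ring, with a fluorine para to the link between the two rings. N7 has N2 and N3 as its ring neighbours, and C8 has N1 and N3. As drawn, from left to right, this step is a loss of dinitrogen from a 2-substituted tetrazole to a nitrile imine.

The left side holds one neutral molecule, with a five-membered ring of four nitrogen atoms and one carbon atom. The right side holds two neutral molecules. Two bonds break: C8-N1 and N7-N2. No new bond joins atoms that stand apart in the reactant. N1 and N2 make up the dinitrogen molecule, and N2-N1 is drawn there as a triple bond. The other product is an open chain that runs from the methyl group through C8 and N3 to N7 and on to the biaryl group. C8-N3 is drawn there as a triple bond. N3 bears a formal positive charge and N7 a formal negative charge, while the reactant is drawn with no formal charges. C8 has three neighbours in the reactant: the methyl carbon, N1 and N3. In the product it has two: the methyl carbon and N3. N7 has three neighbours in the reactant and two in the product, N3 and the benzene ring carbon. N1, N2 and N3 carry no substituent on either side.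

One set of geometries, optimised at B3LYP-D3(BJ)/def2-SVP, serves both levels; all energies are electronic energies in the gas phase; reaction energies are differences between the separate, relaxed molecules of the two sides. At B3LYP-D3(BJ)/def2-SVP this step's reaction energy is 21.5 kcal/mol; at B3LYP-D3(BJ)/def2-TZVP it is 15.1 kcal/mol, a shift of -6.4 kcal/mol. Over 274 counted steps of this class, the same change of level shifts the reaction energy by -7.1 kcal/mol in the median, by -7.6 kcal/mol to -6.4 kcal/mol in eight of ten; this step, one of those counted, lies at the upper end of that span. With a further step of this class in hand, take 7.1 kcal/mol off its reaction energy at B3LYP-D3(BJ)/def2-SVP to estimate the one at B3LYP-D3(BJ)/def2-TZVP; the margin is 0.7 kcal/mol, as far as that span reaches from the median; it is the shift's spread that the margin measures: how near either level comes to the true value is another matter. This step by the rule: 21.5 kcal/mol less 7.1 kcal/mol comes to 14.4 kcal/mol, against 15.1 kcal/mol at B3LYP-D3(BJ)/def2-TZVP; 0.7 kcal/mol apart, inside the margin.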